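Start from the drawing, where the atom labels name the bonds to be made and broken: `[O:9]=[CH:1][NH2:4].C=C[CH:7](N)[OH:8]>>[OH:9][CH2:1][NH2:4].C=C[C:7](N)=[O:8]`. What changes in this step is this: a carbon-hydrogen bond forms, a hydrogen-oxygen bond forms, a carbon-hydrogen bond breaks, a hydrogen-oxygen bond breaks, a carbon-oxygen single bond becomes a double bond and a carbon-oxygen double bond becomes a single bond; the class of this step holds steps that start from two molecules, taken from a public data set and computed anew, that share one pattern of such changes with it. Of a structure only the changing bonds, and which of them have an atom in common, decide on membership; 9 non-hydrogen atoms is the largest member's size. To be made are C1-H7 and O9-H8; to be broken are H7-C7 and H8-O8. One partner is formamide, `[NH2:4][CH:1]=[O:9]`, in which C1 carries one hydrogen, the amino nitrogen N4 and the carbonyl oxygen O9. The other is the open-chain amino alcohol `C=C[CH:7](N)[OH:8]`, in which C7 carries a vinyl group, an amino group, the hydrogen H7 and the hydroxyl oxygen O8, and O8 carries H8. Both hydrogens that move cross from the amino alcohol to formamide: H7 passes from C7 to C1, and H8 passes from O8 to O9. C7-O8 rises to a double bond, and C1-O9 drops to a single bond. At the saddle point C1, H7, C7, O8, H8 and O9 form a ring of six atoms, and N4 lies outside it. The new molecules are aminomethanol, `[NH2:4][CH2:1][OH:9]`, whose C1 now bears two hydrogens and whose O9 bears the former H8, and acrylamide, `C=C[C:7](N)=[O:8]`, whose C7 now bears a carbonyl oxygen, the amino group and the vinyl group. The geometries come from B3LYP-D3(BJ)/def2-SVP; the barriers, electronic energies in the gas phase, count from the separated molecules. The barrier of this step: 33.1 kcal/mol at M06-2X/def2-TZVP; 34.6 kcal/mol at ωB97M-V/def2-TZVP; the move, +1.5 kcal/mol. The class's own record, 30 steps computed alike: a median move of +1.1 kcal/mol, eight of ten from +0.3 kcal/mol to +1.7 kcal/mol: this step lies inside that span. The rule to carry over to a next step of this class computed alike: barrier at M06-2X/def2-TZVP plus the class's median gives the barrier at ωB97M-V/def2-TZVP, within 0.8 kcal/mol for eight of ten or more of the steps counted. Taken as it is, this step's barrier at M06-2X/def2-TZVP misses the one at ωB97M-V/def2-TZVP by 1.5 kcal/mol; once the median is added the distance is 0.4 kcal/mol (the sum: 34.2 kcal/mol): within the allowance. This step belongs to the 30 steps counted.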